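What sits on and next to the reacting atoms can be read from the structures as drawn, `O=C(C(F)(F)F)[C:12]1=[CH:6][CH:4]=[CH:9][CH2:7][CH2:8]1.[CH2:11]=[CH2:10]>>O=C(C(F)(F)F)[c:12]1[cH:6][cH:4][cH:9][cH:7][cH:8]1.[CH3:11][CH3:10]`. The ring on the left carries a single substituent, a trifluoroacetyl group, and that group stands on C12. The two carbons that give up hydrogen are C7 and C8, adjacent methylene carbons of the ring. C8 is bonded to C12, which puts the trifluoroacetyl group right next to it. C7 has C9 as its other ring neighbour, a ring carbon with one hydrogen and no substituent. The two carbons that take up hydrogen, C11 and C10, are the ends of ethene, and each bears two hydrogens and nothing else.

The step drawn here, read from left to right, is a transfer of two hydrogens from a dihydroarene to an alkene, drawn as one step.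

Which hydrogens move, and where do they go? H7 passes from C7 to C11, and H8 passes from C8 to C10. Two bonds break, H7-C7 and C8-H8. Two bonds form, H7-C11 and H8-C10. Each end of the ethene receives one hydrogen, and each of the two methylene carbons gives up one.

What becomes of the ring? It has six members on both sides of the arrow. On the left it holds two double bonds as drawn, C12-C6 and C4-C9, which are joined through C6-C4. On the right it is a benzene ring. C7-C8, C7-C9, C8-C12 and C6-C4 gain double-bond character, while C12-C6 and C4-C9 give up some of theirs. The trifluoroacetyl group stays on C12 throughout, with its ketone carbon, its oxygen and its three fluorines connected as before, and the product is a ketone with a phenyl ring on one side and a trifluoromethyl group on the other.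

What becomes of the ethene? C11-C10 drops to a single bond, and the two carbons, now with three hydrogens each, make up ethane.

A bond's progress is the share made of its change in Wiberg bond order from end to end of the path; the energies, electronic, in the gas phase, at B3LYP-D3(BJ)/def2-SVP, count from the complex of the two partners. 26.9 kcal/mol up to the saddle point, -40.0 kcal/mol from end to end of the path. At the saddle point H7-C11 measures 1.43 Å (bond order 0.41), H8-C10 measures 1.49 Å (bond order 0.35), H7-C7 measures 1.33 Å (bond order 0.51) and C8-H8 measures 1.26 Å (bond order 0.58). 40%: so far, on the mean, the four forming and breaking bonds have come at the saddle point; over 33 steps of the class, computed alike, the median is 40%, and the middle eight tenths run from 39% to 41%: this step lies at that median. Halved at the median of their reaction energies, -39.0 kcal/mol, these steps show a median of 40% at the saddle points of the more downhill half and of 41% in the other half: within a point of each other: in this class the two halves do not part; this step is of the more downhill half. From class to class: of the 154 classes computed alike, the third whose median reaction energies are the most downhill (-108.0 kcal/mol to -35.0 kcal/mol) has its classes' saddle points at a median of 26%, the middle third 39%, the third at the uphill end (-10.0 kcal/mol to +38.3 kcal/mol) 51%; this step's class, at -39.0 kcal/mol, is of the first third; for related steps textbooks know this direction, the more downhill the earlier the saddle point, as the Hammond postulate. On a next step of this step's class allow for one point to either side of the class's median: eight of ten or more of its steps lie within that. This step's barrier is better taken from ωB97M-V/def2-TZVP, which on the same geometries gives 36.2 kcal/mol.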